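Start with what sits on the reacting atoms in `C/[N:9]=[N+:8](\C)[N-:5]C(=O)C(F)(F)F.C=CC[CH:3]=[CH2:6]>>C=CC[C@H:3]1[N:9](C)[N:8](C)[N:5](C(=O)C(F)(F)F)[CH2:6]1`. The step drawn here, read from left to right, is a 1,3-dipolar cycloaddition of an azimine to an alkene. The azimine is a chain of three nitrogens, N9, N8 and N5. N9 and N8 each carry a methyl group, and the drawing puts a double bond between them. N8 bears the formal positive charge. N5, at the other end of the chain, bears the formal negative charge and a trifluoroacetyl group, whose carbonyl carbon is bonded directly to it, with three fluorines on the next carbon. The alkene partner is a five-carbon diene, and its reacting double bond joins C3 and C6. C6 is a methylene end with two hydrogens and no other group. C3 carries one hydrogen and an allyl group. Two bonds form. N9-C3 forms, joining the methyl-bearing end of the nitrogen chain to the allyl-bearing alkene carbon. N5-C6 forms, joining the acylated end of the chain to the methylene end. N9-N8 drops to a single bond. C3-C6 drops to a single bond. The product is a neutral five-membered ring of C3, N9, N8, N5 and C6, with its three nitrogens in a row. C3 is drawn there with a defined configuration. No structure was relaxed in a solvent model: each such model acts on the gas-phase geometries as they are; the zero of every barrier is the separated molecules; all barriers rest on electronic energies from B3LYP-D3(BJ)/def2-SVP. This step's barrier is 7.7 kcal/mol in a conductor-like polarizable continuum model of acetonitrile and 7.1 kcal/mol in the SMD (solvation model based on density) continuum model of acetonitrile, and the shift is -0.6 kcal/mol. With 224 steps of this class counted, the shifts centre on a median of -0.7 kcal/mol, with eight of ten inside -1.2 kcal/mol to -0.3 kcal/mol; this step belongs to those counted and lies within that span. For a further step that belongs to this class, the barrier in the conductor-like model of acetonitrile less 0.7 kcal/mol serves as the estimate of the one in the SMD model of acetonitrile, the margin being 0.5 kcal/mol (so far does the span reach from its median); the margin speaks of the shift alone and leaves open whether either model is right; more than half of the median shift is margin here (0.5 kcal/mol of 0.7 kcal/mol): the direction carries to a further step, the size much less so. This step's barrier by the rule is 7.7 kcal/mol less 0.7 kcal/mol, which is 7.0 kcal/mol, and the calculation in the SMD model of acetonitrile has 7.1 kcal/mol, a distance of 0.1 kcal/mol, inside the margin; with nothing taken off the gap would be 0.6 kcal/mol. On the same geometries the more reliable ωB97M-V/def2-TZVP puts this step's gas-phase barrier 8.6 kcal/mol higher than B3LYP-D3(BJ)/def2-SVP does.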